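A: Three bonds change in `C[S@@:1](=[O:3])[C@:6](C)(c1ccc([N+](=O)[O-])cc1)[CH3:9]>>C[S:1][OH:3].C[C:6](c1ccc([N+](=O)[O-])cc1)=[CH2:9]`: H9-O3 forms, H9-C9 breaks and C6-S1 breaks.

B: What do the carbon atoms look like on the left?

A: C6 is a quaternary carbon. It carries S1, a methyl group, the nitrophenyl ring and C9, and C9 is itself a methyl carbon bearing H9. S1 carries O3 and a methyl group of its own.

B: And on the right?

A: C9-C6 rises to a double bond, S1-O3 drops to a single bond, and the nitrophenyl ring stays on C6. In the second product, S1 keeps its methyl group and O3 bears the former H9. The step drawn here, read from left to right, is a sulfoxide syn elimination.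

B: Which structures were optimised, and at which level?

A: The saddle point and the minima on both sides were optimised at B3LYP-D3(BJ)/def2-SVP. The other three levels are single points on those geometries.

B: Then two questions are open. What does going to each of the other levels do to the barrier, and how high is the barrier at each one?

A: The convention comes ahead of any energy. What follows is electronic energy at B3LYP-D3(BJ)/def2-SVP in the gas phase, with each barrier counted from the reactant at its lowest located minimum, wherever nothing else is named.

B: Take the shifts one level at a time.

A: From B3LYP-D3(BJ)/def2-SVP to M06-2X/6-311+G(d,p)//B3LYP-D3(BJ)/def2-SVP the barrier, counted from the reactant at its lowest located minimum, rises by 9.3 kcal/mol; both barriers are in electronic energy in the gas phase.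

B: And the next level?

A: From B3LYP-D3(BJ)/def2-SVP to ωB97M-V/def2-TZVP//B3LYP-D3(BJ)/def2-SVP the barrier, counted from the reactant at its lowest located minimum, rises by 15.1 kcal/mol; both barriers are in electronic energy in the gas phase.

B: The remaining one?

A: From B3LYP-D3(BJ)/def2-SVP to ωB97X-D/6-311+G(d,p)//B3LYP-D3(BJ)/def2-SVP the barrier, counted from the reactant at its lowest located minimum, rises by 9.3 kcal/mol; both barriers are in electronic energy in the gas phase.

B: Now the barriers themselves, in the same order of levels.

A: The barrier in electronic energy above the reactant at its lowest located minimum in the gas phase, always with the saddle point and the minima on both sides as optimised at B3LYP-D3(BJ)/def2-SVP, comes to 18.9 kcal/mol at B3LYP-D3(BJ)/def2-SVP, 28.2 kcal/mol at M06-2X/6-311+G(d,p), 34.0 kcal/mol at ωB97M-V/def2-TZVP and 28.2 kcal/mol at ωB97X-D/6-311+G(d,p).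

B: What about the two ends of the step, the sulfoxide on one side and the two products on the other?

A: At the geometry's own level the step carries a reaction energy of 11.9 kcal/mol in electronic energy between the separate, relaxed molecules of the two sides at B3LYP-D3(BJ)/def2-SVP in the gas phase. The next entry is a reaction energy of 9.9 kcal/mol in electronic energy between the separate, relaxed molecules of the two sides at M06-2X/6-311+G(d,p)//B3LYP-D3(BJ)/def2-SVP in the gas phase. After it comes a reaction energy of 17.7 kcal/mol in electronic energy between the separate, relaxed molecules of the two sides at ωB97M-V/def2-TZVP//B3LYP-D3(BJ)/def2-SVP in the gas phase. The remaining level gives a reaction energy of 11.1 kcal/mol in electronic energy between the separate, relaxed molecules of the two sides at ωB97X-D/6-311+G(d,p)//B3LYP-D3(BJ)/def2-SVP in the gas phase.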